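`[CH:2]#[N+:4][S-:3].C[C:9](C)=[CH:8]c1cccnc1>>C[C:9]1(C)[CH:2]=[N:4][S:3][C@@H:8]1c1cccnc1`

`[CH:2]#[N+:4][S-:3].C[C:9](C)=[CH:8]C=O>>C[C:9]1(C)[CH:2]=[N:4][S:3][C@@H:8]1C=O`

Each of the two reactions drawn here, read from left to right, is a 1,3-dipolar cycloaddition of a nitrile sulfide to an alkene.

Same in both reactions: the nitrile sulfide, a three-atom chain in which C2 carries one hydrogen and a triple bond to N4, and N4 is joined to S3. As drawn, N4 has the formal plus charge and S3 the formal minus. The alkene core is shared too: C9 carries two methyl groups and a double bond to C8, and C8 carries one hydrogen.

Two bonds form in each reaction, C2-C9 and S3-C8. No bond breaks outright. C2-N4 drops to a double bond, and C9-C8 drops to a single bond. The nitrogen-sulfur bond stays in place, and the formal charges are gone from the drawing.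

The one change is the group on C8. In the 3-pyridyl member, C8 carries a pyridine ring, attached through a ring carbon. In the formyl member, C8 carries a formyl group. Either way the group sits directly on a reacting atom, C8, the carbon that takes the new bond to S3.

Each product is a five-membered ring of three carbons, one nitrogen and one sulfur. Its carbon-nitrogen double bond is C2-N4, C9 keeps both methyl groups, and C8 is a stereocentre holding the varied group.

Gaps of 1.0 kcal/mol or less are left uncalled; electronic energy and the level B3LYP-D3(BJ)/def2-SVP hold for every barrier here; the zero of both barriers is the separated molecules; no structure is optimised anew in the solvent model: the geometries are the gas-phase ones.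

In the gas phase one finds a barrier of 6.2 kcal/mol for the 3-pyridyl member and of 4.2 kcal/mol for the formyl member, a gap of 2.0 kcal/mol with the formyl member as the lower.

The 3-pyridyl member comes to a barrier of 7.4 kcal/mol in a conductor-like polarizable continuum model of toluene, the formyl member to one of 5.4 kcal/mol: the two lie 2.0 kcal/mol apart, and the formyl member has the lower barrier.

With the change of medium the 3-pyridyl member's barrier moves by +1.2 kcal/mol and the formyl member's by +1.2 kcal/mol: taken as the formyl member's barrier less the 3-pyridyl member's, the gap is -2.0 kcal/mol before the change and after, no move to the tenth.

Across 522 counted pairs of 364 reactions in this class, by size, the median move is 1.5 kcal/mol for a barrier and 0.3 kcal/mol for a gap, and eight gaps of ten move by 0.6 kcal/mol or less; where the gap is called in the gas phase, in 284 pairs, the order holds in the conductor-like model of toluene in 258, turns in none and is too close to call in 26; this pair is one of those counted.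

Where a further pair of the class comes in, what the gap is in the gas phase serves as the estimate in the conductor-like model of toluene, and 0.6 kcal/mol is what eight of ten keep within; the barriers themselves move at least twice as far: 1.5 kcal/mol in the median against 0.3 kcal/mol; none of these numbers says how accurate the continuum model is.

Worked on this pair: a move of 0.0 kcal/mol, within the 0.6 kcal/mol that eight of ten keep; and the order stands: the lower barrier is the formyl member's in the gas phase and in the conductor-like model of toluene.

How often such an estimate holds was counted on some computed cases of the class; for further cases it may hold less often.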